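What does this ring lose, and what is left of it on the other side of the arrow?

Begin with the groups around the two carbons bound to sulfur in the reaction as drawn, `C[C@@:2]1(c2cccc([N+](=O)[O-])c2)[CH:8]=[CH:5][CH2:9][S:3]1(=O)=O>>C/[C:2](c1cccc([N+](=O)[O-])c1)=[CH:8]/[CH:5]=[CH2:9].O=[S:3]=O`: C2 carries a methyl group and a phenyl ring, and that phenyl ring bears a nitro group meta to C2, while C9 is a methylene with two hydrogens. As drawn, from left to right, this step is a cheletropic loss of sulfur dioxide from a 3-sulfolene to a diene.

Now take each side in turn. The reactant `C[C@@:2]1(c2cccc([N+](=O)[O-])c2)[CH:8]=[CH:5][CH2:9][S:3]1(=O)=O` contains a ring of five atoms. That ring runs from S3 through C2, C8, C5 and C9 back to S3, and its double bond lies between C8 and C5. S3 also carries two doubly bound oxygens. C2 has no hydrogen and is drawn as a stereocentre with a defined configuration, and its ring neighbour C8 has one hydrogen, as does C5.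

The product side holds two separate molecules. The first is the diene `[CH2:9]=[CH:5]/[CH:8]=[C:2](/C)c1cccc([N+](=O)[O-])c1`, an open chain that ends in a methylene at C9. At its other end, C2 is a doubly bound carbon and no longer a stereocentre, and the drawing places the methyl group trans to C5 across C2-C8. The second is sulfur dioxide, `O=[S:3]=O`, in which S3 is bound to its two oxygens and to no carbon.

C2-S3 breaks and C9-S3 breaks. C2-C8 rises to a double bond, and C5-C9 rises to a double bond. C8-C5 drops to a single bond.

Reaction energies are differences between the separate, relaxed molecules of the two sides; all energies are electronic energies in the gas phase; only the level of the energy changes: the geometries are those of B3LYP-D3(BJ)/def2-SVP. At M06-2X/def2-TZVP this step's reaction energy is 12.8 kcal/mol; at ωB97M-V/def2-TZVP it is 13.9 kcal/mol; the shift is +1.1 kcal/mol. For this class (493 counted steps), the same change of level shifts the reaction energy by +0.8 kcal/mol in the median, by +0.4 kcal/mol to +1.5 kcal/mol in eight of ten; this step, one of those counted, lies inside that span. On a further step of the class, its reaction energy at M06-2X/def2-TZVP plus 0.8 kcal/mol stands for the one at ωB97M-V/def2-TZVP; the margin is 0.7 kcal/mol, as far as that span reaches from the median; what the margin covers is the shift's spread among the counted steps, not the error of either level. For this step the rule yields 12.8 kcal/mol plus 0.8 kcal/mol, that is 13.6 kcal/mol, against 13.9 kcal/mol at ωB97M-V/def2-TZVP, a gap of 0.3 kcal/mol, inside the margin.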